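`FC(F)(F)[C:1]#[N+:6][O-:2].COc1ccc(C[C:3]#[CH:7])cc1`

Two bonds have to be made, C1-C3 and O2-C7, and no bond has to be broken, in the reaction `FC(F)(F)[C:1]#[N+:6][O-:2].COc1ccc(C[C:3]#[CH:7])cc1>>COc1ccc(C[c:3]2[c:1](C(F)(F)F)[n:6][o:2][cH:7]2)cc1`. As drawn, from left to right, this step is a 1,3-dipolar cycloaddition of a nitrile oxide to an alkyne.

The nitrile oxide `[O-:2][N+:6]#[C:1]C(F)(F)F` has its reacting part in the three atoms C1, N6 and O2. C1 is joined to N6 by a triple bond and N6 to O2 by a single bond, with a formal positive charge on N6 and a formal negative charge on O2. C1 carries the trifluoromethyl group as its one other substituent.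

The alkyne `[CH:7]#[C:3]Cc1ccc(OC)cc1` is terminal and carries no formal charge. C3 and C7 are joined by a triple bond; C7 bears a hydrogen and C3 bears a methylene group. That methylene links the alkyne to a benzene ring, which has a methoxy group para to it.

C1 and O2 are the two ends of the reacting unit, and each takes a new partner from the alkyne: C1 is joined to the internal carbon C3, and O2 to the terminal carbon C7. N6 takes no new partner and stays bonded to C1 and O2.

In `COc1ccc(C[c:3]2[cH:7][o:2][n:6][c:1]2C(F)(F)F)cc1` the new bonds C1-C3 and O2-C7 close a five-membered isoxazole ring. C1 now bears the trifluoromethyl group, C3 the methoxybenzyl group and C7 its hydrogen, the formal charges are gone, and C1-N6 and C3-C7, triple bonds in the reactants, are bonds of that ring.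

Electronic energies in the gas phase, barriers from the separated molecules; both levels on geometries from B3LYP-D3(BJ)/def2-SVP. -3.0 kcal/mol: by so much this step's barrier moves from M06-2X/def2-TZVP, 15.2 kcal/mol, to ωB97M-V/def2-TZVP, 12.2 kcal/mol. The class's own record, 111 steps computed alike: a median move of -2.9 kcal/mol, eight of ten from -3.8 kcal/mol to -1.5 kcal/mol: this step lies inside that span. In eight of ten or more of these steps the class's median, added to the barrier at M06-2X/def2-TZVP, gave the barrier at ωB97M-V/def2-TZVP to within 1.4 kcal/mol: on a next step of the class computed alike allow for that much. For this step too the sum came within the allowance: 12.3 kcal/mol, 0.1 kcal/mol from its barrier at ωB97M-V/def2-TZVP; with nothing added the two barriers lie 3.0 kcal/mol apart; this step is one of the 111 steps counted.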